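What has to happen, bond by bond, to turn the two molecules on the left of `COC(=O)[CH:8]=[N+:7]=[N-:5].CN(C)[CH:9]=[CH2:3]>>COC(=O)[C@H:8]1[N:7]=[N:5][C@@H:9](N(C)C)[CH2:3]1` into the one on the right?

Two new bonds have to be made, C8-C3 and N5-C9; C8-N7 drops to a single bond, C3-C9 drops to a single bond, and no pair of bonded atoms comes apart. The step drawn here, read from left to right, is a 1,3-dipolar cycloaddition of a diazo compound to an alkene.

Take the left side. Methyl diazoacetate holds a chain of three atoms, C8, N7 and N5: C8 carries one hydrogen and the methyl ester group, N7 bears a formal positive charge, and the terminal N5 bears a formal negative charge. Its partner is an enamine: C9 carries one hydrogen and the dimethylamino group, and C3 is a methylene end. On the right stands one neutral molecule with a five-membered ring of C8, N7, N5, C9 and C3. The formal charges on N7 and N5 are gone there, and the one double bond of the ring links N7 to N5. C8 and C9 are drawn as stereocentres in this ring.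

Electronic energies in the gas phase are used throughout; reaction energies are differences between the separate, relaxed molecules of the two sides; one set of geometries, optimised at B3LYP-D3(BJ)/def2-SVP, serves both levels. From B3LYP/def2-SVP to B3LYP-D3(BJ)/def2-SVP this step's reaction energy goes from -16.9 kcal/mol to -24.1 kcal/mol: the reaction energy shifts by -7.2 kcal/mol. For this class (719 counted steps), the shift has a median of -7.8 kcal/mol, eight of ten from -9.7 kcal/mol to -6.3 kcal/mol; this step, one of those counted, lies inside that span. With a further step of this class in hand, take 7.8 kcal/mol off its reaction energy at B3LYP/def2-SVP to estimate the one at B3LYP-D3(BJ)/def2-SVP, give or take 1.9 kcal/mol, that span's farthest reach from its median; what the margin covers is the shift's spread among the counted steps, not the error of either level. This step by the rule: -16.9 kcal/mol less 7.8 kcal/mol comes to -24.7 kcal/mol, where B3LYP-D3(BJ)/def2-SVP gives -24.1 kcal/mol, 0.6 kcal/mol away, inside the margin.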